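The forecaster's first thought on seeing the structures was of the ring: five atoms, with two carbonyl groups side by side. The step as drawn is `COc1ccccc1[C:6]1=[C:5](Cl)[C:2](=[O:1])[C:7](=[O:3])[O:10]1>>COc1ccccc1[C:6]([C:5](Cl)=[C:2]=[O:1])=[O:10].[C-:7]#[O+:3]`. The step drawn here, read from left to right, is a loss of carbon monoxide from a furan-2,3-dione to an alpha-oxoketene.

Read round the ring, the labels run O10, C6, C5, C2, C7 and back to O10. C7 carries O3 and C2 carries O1. C6 holds the methoxyphenyl group, and C5 holds the chlorine. Two bonds break: O10-C7 and C7-C2. C7 leaves with O3 as carbon monoxide, and C7-O3 rises to a triple bond. In the remaining chain, O10-C6 rises to a double bond, C2-C5 rises to a double bond, and C5-C6 drops to a single bond. The organic product carries a ketone at C6 and a ketene running from C5 through C2 to O1. Nothing on the aryl ring changes as drawn, and the chlorine stays on C5.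

The forecaster reasoned that O10-C7 was the weaker of the two breaking bonds. It argued that the electron pair would land on O10 and spread over O10, C6, C5, C2 and O1. It pictured C7 leaving as a fragment already like carbon monoxide. The forecaster expected C7-C2 to stretch less at the saddle point, since that bond should break as the ketene finishes forming. The methoxyphenyl group on C6 should lower the barrier somewhat. The chlorine on C5 should help to stabilize the same negative charge. The forecaster concluded with one figure for the barrier and one length for each of the two bonds. The saddle point would sit between reactant and product, neither early nor late.

Now for the calculation, where what follows is electronic energy at B3LYP-D3(BJ)/def2-TZVP on geometries from B3LYP-D3(BJ)/def2-SVP in the gas phase wherever nothing else is named, with each barrier counted from the reactant at its lowest located minimum. The ring opens over a 29.9 kcal/mol barrier in electronic energy above the reactant at its lowest located minimum at B3LYP-D3(BJ)/def2-TZVP//B3LYP-D3(BJ)/def2-SVP in the gas phase. The blind forecast of 30.0 kcal/mol for the barrier in electronic energy above the reactant at its lowest located minimum at B3LYP-D3(BJ)/def2-TZVP//B3LYP-D3(BJ)/def2-SVP in the gas phase was 0.1 kcal/mol too high, which counts as a hit. At the other end of the step stands a reaction energy of 20.6 kcal/mol in electronic energy between the separate, relaxed molecules of the two sides at B3LYP-D3(BJ)/def2-TZVP//B3LYP-D3(BJ)/def2-SVP in the gas phase.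

Turn to the bonds that break. The ring starts with O10-C7 at 1.38 Å at the reactant end of the path. The optimised structure of the saddle point has O10-C7 at 2.15 Å at the transition state. The forecast of 2.05 Å for O10-C7 was 0.10 Å too short, which counts as a hit. The bond between the two carbonyl carbons begins as C7-C2 at 1.55 Å at the reactant end of the path. The same optimised structure then shows C7-C2 at 2.14 Å at the transition state. The forecast of 1.80 Å for C7-C2 was 0.34 Å too short.

Bond orders come next. By bond order is meant the Wiberg bond order in the IAO basis, by charge the IAO charge, at B3LYP-D3(BJ)/def2-SVP. The two breaking bonds stand at an O10-C7 bond order of 0.20 at the transition state and a C7-C2 bond order of 0.30. Elsewhere in the same structure the chain has an O10-C6 bond order of 1.62, a C5-C6 bond order of 1.14 and a C2-C5 bond order of 1.44. The departing unit carries a C7-O3 bond order of 2.42. Along the path the bonds change in one stage, and along the path C7-C2 lags behind O10-C7. The calculation puts the pair at a synchronicity of 0.90 at the transition state. How far have the two bonds come? O10-C7 has made 80% of its change in bond order at the transition state, and C7-C2 has made 65% of its change in bond order. On average the two breaking bonds stand at 73% of their change in bond order. The blind forecast that the transition state would be central does not hold: the transition state is late.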